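Look with me at the structures as drawn: `COC[C@H:4]1[CH:6]=[N:9][CH2:1]1>>COC/[CH:4]=[CH:6]/[N:9]=[CH2:1]`. The molecule on the left holds a ring of four atoms. C4 carries a methoxymethyl group and one hydrogen. C6 carries one hydrogen and is double-bonded to N9. C1 is a ring methylene, joined to N9 and to C4. N9 carries no group of its own, so the methoxymethyl group on C4 is the one substituent on the reacting atoms.

As drawn, from left to right, this step is a four-electron ring opening of a 1-azetine.

What has to change? C4-C1 breaks. C4-C6 rises to a double bond, N9-C1 rises to a double bond, and C6-N9 drops to a single bond. You end with an open chain running C4, C6, N9, C1, with the methoxymethyl group at the C4 end. So ask yourself: how far has the breaking bond stretched at the transition state? Have the other three bonds started to change by then? Where on the path does that structure lie, and how high is it?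

Take the stretch of the breaking bond. The path opens with C4-C1 measuring 1.56 Å at the reactant end of the path, and then comes C4-C1 measuring 2.09 Å at the transition state.

For the next questions, by bond order is meant the Wiberg bond order in the IAO basis, by charge the IAO charge, at B3LYP-D3(BJ)/def2-SVP. How far has the breaking bond come? The calculation has a bond order of 0.60 for C4-C1 at the transition state, and C4-C1 has covered 42% of the way to its product bond order. And the other three bonds? The same structure carries a bond order of 1.30 for C4-C6, a bond order of 1.34 for N9-C1 and a bond order of 1.61 for C6-N9.

What about charge on the two parting carbons? The computed values place -0.16 e on C4 at the reactant end of the path and -0.13 e on C1, then -0.20 e on C4 at the transition state and -0.11 e on C1.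

Where does this structure lie on the path? The saddle point is central, and the path runs in one stage.

Now for the energy. The level is ωB97M-V/def2-TZVP//B3LYP-D3(BJ)/def2-SVP in the gas phase and the energies are given in electronic energy, unless something else is named; a barrier is counted from the reactant at its lowest located minimum. How high is the pass? The step faces a barrier in electronic energy above the reactant at its lowest located minimum at ωB97M-V/def2-TZVP//B3LYP-D3(BJ)/def2-SVP in the gas phase that comes to 35.8 kcal/mol. Does a surrounding medium move that number? Going from the gas phase to the SMD (solvation model based on density) continuum model of acetonitrile at B3LYP-D3(BJ)/def2-SVP, in electronic energy, moves the barrier, counted from the reactant at its lowest located minimum, by 1.0 kcal/mol, which counts as about the same. And where does the step end? It closes with a -4.1 kcal/mol reaction energy in electronic energy between the separate, relaxed molecules of the two sides at ωB97M-V/def2-TZVP//B3LYP-D3(BJ)/def2-SVP in the gas phase.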